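Start with what sits on and next to the reacting atoms, and keep the whole step in front of you as drawn: `[CH:2]#[N+:5][CH2-:9].CN(C)/[CH:4]=[CH:7]/C#N>>CN(C)[C@H:4]1[CH:2]=[N:5][CH2:9][C@@H:7]1C#N`. The step drawn here, read from left to right, is a 1,3-dipolar cycloaddition of a nitrile ylide to an alkene.

What do you find on the left? The ylide is a chain of three atoms: C2, N5 and C9. C2 carries one hydrogen and a triple bond to N5. N5 bears the formal positive charge. C9 is a methylene end with the formal negative charge. And the partner? It is an alkene, drawn as the E isomer, with one hydrogen on each of its two carbons, C4 and C7. C4 bears a dimethylamino group, which puts an amine nitrogen right next to a reacting carbon. C7 bears a cyano group, which puts a nitrile carbon right next to the other reacting carbon.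

Which bonds change between these atoms? Two bonds form. The end of the ylide that carries the hydrogen meets the alkene carbon that carries the dimethylamino group, and C2-C4 is the new bond there. The methylene end meets the alkene carbon that carries the cyano group, and C9-C7 is the new bond there. C4-C7 drops to a single bond.

What is new in the product? It has a five-membered ring, made up of C2, N5, C9, C7 and C4. C2 and N5 share a double bond inside that ring, and the formal charges are gone. C9 is now a ring methylene group. C4 holds the dimethylamino group and one hydrogen, C7 holds the cyano group and one hydrogen, and both carbons are drawn as stereocentres.

Both barriers count from the separated molecules, at B3LYP-D3(BJ)/def2-SVP, with geometries and harmonic frequencies of that level, as ideal gases at 298.15 K and 1 atm each; in this class two molecules meet at the saddle point. From electronic to Gibbs free energy a barrier adds three changes: zero-point energy, thermal enthalpy, and entropy times minus the temperature. The barrier goes from 6.1 kcal/mol in electronic energy to 20.0 kcal/mol in free energy: by +13.9 kcal/mol. Two molecules become one unit at the saddle point, so free motion turns into vibration: the entropy term alone comes to +13.1 kcal/mol. Four in five of 104 counted reactions of the class show a correction from +12.6 kcal/mol to +13.8 kcal/mol, median +13.2 kcal/mol; here it lies over that range. For a further reaction of the class: its electronic barrier plus 13.2 kcal/mol, margin 0.6 kcal/mol: enough in at least four of five counted reactions. Here: 6.1 kcal/mol plus 13.2 kcal/mol makes 19.3 kcal/mol, against 20.0 kcal/mol computed: 0.7 kcal/mol apart, outside the margin.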